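In `CC(C)(C)[S@@:8](=O)[O:4][CH2:5][C:9](C(F)F)=[CH2:2]>>CC(C)(C)[S:8](=O)([CH2:2][C:9](C(F)F)=[CH2:5])=[O:4]` I have to make C2-S8 and break C5-O4. The step drawn here, read from left to right, is a [2,3] rearrangement of an allyl sulfinate to an allyl sulfone. I read the left side now. S8 holds a tert-butyl group, one oxo oxygen and O4. O4 is joined to the methylene carbon C5. C5 is bonded to C9, and C9 carries a difluoromethyl group and the double bond to the terminal methylene C2. On the right side, S8 holds C2 directly, and O4 stays on S8. So sulfur moves from one end of the allyl unit to the other. C2-C9 drops to a single bond. C9-C5 rises to a double bond. O4-S8 rises to a double bond. At the transition state the reacting atoms S8, O4, C5, C9 and C2 form a ring of five atoms.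

What is still open? Does sulfur take hold of C2 while O4 is still attached to C5, or does an intermediate lie on the way? Which of the two bonds has come further at the saddle point? How high is the climb?

I start with the path, and the path runs in one stage. That settles the first point, so I move on to the geometry. The saddle point has lengths of 2.51 Å for C2-S8 and 2.05 Å for C5-O4 at the transition state. For comparison, I take C5-O4 at 1.43 Å at the reactant end of the path. On the other side I take C2-S8 at 1.84 Å at the product end of the path.

Now I need a scale. As for the scale, the bond orders are of Wiberg's kind, in the IAO basis and the charges are IAO charges, at B3LYP-D3(BJ)/def2-SVP. Which bond has come further? C5-O4 stands at 62% of its change in bond order at the transition state, and C2-S8 stands at 32% of its change in bond order. Along the path C2-S8 lags behind C5-O4. Where does that put the saddle point? The two forming and breaking bonds have made 47% of their change in bond order on average at the transition state, and this is a central transition state.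

Next I check the carbon frame, which shows a C9-C5 bond order of 1.40 at the transition state and a C2-C9 bond order of 1.46. Where does the charge go as the carbon-oxygen bond opens? O4 has -0.57 e on O4 at the reactant end of the path and then -0.75 e on O4 at the transition state. S8 has 1.18 e on S8 at the reactant end of the path and then 1.39 e on S8 at the transition state.

Now the height. Unless something else is named, barriers are counted from the minimum at the reactant end of the path and given in free energy (harmonic, 1 M), in the gas phase, at ωB97M-V/def2-TZVP//B3LYP-D3(BJ)/def2-SVP. The calculation gives a barrier of 35.1 kcal/mol at ωB97M-V/def2-TZVP//B3LYP-D3(BJ)/def2-SVP in the gas phase, in free energy (harmonic, 1 M), above the minimum at the reactant end of the path. Where does the step end? It closes with a -9.6 kcal/mol reaction energy at ωB97M-V/def2-TZVP//B3LYP-D3(BJ)/def2-SVP in the gas phase, in free energy (harmonic, 1 M), between the minima at the two ends of the path.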